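On seeing `C=C/[CH:9]=[N+:1](\C)[CH2-:3].C[C:2]#[C:7]C(F)F>>C=C[C@H:9]1[N:1](C)[CH2:3][C:7](C(F)F)=[C:2]1C`, the forecaster thought of the energy that should come free as the new ring closes. As drawn, from left to right, this step is a 1,3-dipolar cycloaddition of an azomethine ylide to an alkyne. Partner A is `C=C/[CH:9]=[N+:1](/[CH2-:3])C`, which bears N1, C3 and C9, and partner B is `C[C:2]#[C:7]C(F)F`, which bears C2 and C7. Read off the drawing, C3 is an unsubstituted methylene end and C9 carries the vinyl group, while C7 carries the difluoromethyl group and C2 the methyl group. Two bonds must form, C9-C2 and C3-C7, and they close a five-membered ring with N1 in it. The triple bond between C2 and C7 is drawn as a double bond in the product, and the double bond between C9 and N1 as a single bond.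

The forecaster reasoned that a step releasing so much energy should reach its transition state early on the path. It expected both new bonds to be still long at that point. The forecaster thought that C3 should be the most nucleophilic end of partner A, and that the vinyl group should spread charge away from C9. It reasoned that the difluoromethyl group should make C7 the more electrophilic carbon of partner B (probably a mistake, as such a group usually makes the far carbon, here C2, the more electrophilic one), and that the methyl group on C2 should act as a mild donor. The forecaster concluded that C3 should approach C7 most closely, and that the C9-C2 distance should stay the longer of the two. For the height of the climb, the forecaster judged partner A a highly reactive dipole. It reasoned that partner B should offer no strong acceptor group, and that the vinyl group should steady partner A somewhat. The forecaster inferred its figure for the climb from those opposing features.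

Now the calculation. Here the level is PBE0-D3(BJ)/def2-TZVP//B3LYP-D3(BJ)/def2-SVP in the gas phase, energies are told in electronic energy and a barrier is measured from the complex of the two partners, save where something else is named. Over the whole step the calculation gives a reaction energy of -74.0 kcal/mol at PBE0-D3(BJ)/def2-TZVP//B3LYP-D3(BJ)/def2-SVP in the gas phase, in electronic energy, between the minima at the two ends of the path. The path has a single stage.

At the saddle point the two new contacts can be read one at a time. The optimised structure has C9-C2 measuring 2.61 Å at the transition state. The forecast of 2.50 Å for C9-C2 turned out 0.11 Å too short, which counts as a hit. Across the ring, the partner contact shows C3-C7 measuring 2.39 Å. The forecast of 2.25 Å for C3-C7 turned out 0.14 Å too short, which counts as a hit. For comparison, the ring ends up with C9-C2 measuring 1.52 Å at the product end of the path and C3-C7 measuring 1.51 Å.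

Bond orders give a second gauge, and by bond order is meant the Wiberg bond order in the IAO basis, by charge the IAO charge, at B3LYP-D3(BJ)/def2-SVP. The two new bonds stand at a bond order of 0.16 for C9-C2 at the transition state and a bond order of 0.22 for C3-C7. The bonds already present in the partners carry a bond order of 1.29 for C9-N1, a bond order of 2.54 for C2-C7 and a bond order of 1.34 for N1-C3. Counted as progress, C9-C2 has made 15% of its change in bond order, and C3-C7 has made 21% of its change in bond order. The two forming bonds have made 18% of their change in bond order on average. The same structure has a synchronicity of 0.86 at the transition state. The blind forecast that the transition state would be early holds: this is an early transition state.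

Next, the traffic between the two molecules. At the saddle point, partner A has given up 0.14 e of charge at the transition state, and partner B has taken up 0.14 e of charge at the transition state. Partner A has the HOMO of partner A at -4.2 eV at B3LYP-D3(BJ)/def2-SVP and the LUMO of partner A at -0.9 eV at B3LYP-D3(BJ)/def2-SVP. Partner B has the HOMO of partner B at -7.8 eV at B3LYP-D3(BJ)/def2-SVP and the LUMO of partner B at 0.2 eV at B3LYP-D3(BJ)/def2-SVP. Set side by side, the gap from the HOMO of partner B to the LUMO of partner A at B3LYP-D3(BJ)/def2-SVP, 6.9 eV, is larger than the gap from the HOMO of partner A to the LUMO of partner B at B3LYP-D3(BJ)/def2-SVP, 4.4 eV.

The medium comes next. The barrier, counted from the complex of the two partners, moves by 0.0 kcal/mol on the way from the gas phase into the SMD (solvation model based on density) continuum model of toluene, at B3LYP-D3(BJ)/def2-SVP, in electronic energy: the two values count as about the same. In a further test, the barrier, counted from the complex of the two partners, moves by 0.2 kcal/mol on the way from the gas phase into the SMD (solvation model based on density) continuum model of acetonitrile, at B3LYP-D3(BJ)/def2-SVP, in electronic energy: the two values count as about the same.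

Finally the climb itself. With the saddle point and the minima on both sides kept as optimised at B3LYP-D3(BJ)/def2-SVP, the barrier in electronic energy above the complex of the two partners in the gas phase comes to 4.9 kcal/mol at B3LYP-D3(BJ)/def2-SVP, 4.5 kcal/mol at B3LYP-D3(BJ)/6-31G(d), 5.6 kcal/mol at ωB97X-D/6-311+G(d,p), 5.6 kcal/mol at ωB97X-D/def2-SVP and 3.8 kcal/mol at PBE0-D3(BJ)/def2-TZVP. The blind forecast of 14.0 kcal/mol for the barrier in electronic energy above the complex of the two partners at PBE0-D3(BJ)/def2-TZVP//B3LYP-D3(BJ)/def2-SVP in the gas phase turned out 10.2 kcal/mol too high.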